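Notes to self on the fragmentation `[H]/N=[CH:7]/[O:1][CH2:6][CH:2]=[O:3]>>[CH2:2]1[O:3][CH2:6]1.N=[C:7]=[O:1]`. On seeing the structures, the forecaster thought of a hydrogen shift welded to a ring closure, all in a neutral molecule.

What the drawings show. The reactant `[H]/N=[CH:7]/[O:1][CH2:6][CH:2]=[O:3]` carries an imine carbon C7 that bears H7 and is joined through O1 to the methylene carbon C6. C6 in turn is joined to the aldehyde carbon C2, whose oxygen is O3. The products are the three-membered ring `[CH2:2]1[CH2:6][O:3]1` and the fragment `N=[C:7]=[O:1]`. To get there, C2-H7 forms and C6-O3 forms, while C7-H7 breaks and O1-C6 breaks. Two bonds form and two break.

The forecaster's chain of thought, kept short. The forecaster reasoned that the products would not be strongly stabilised against the reactant. It reasoned that a hydrogen shift in an uncharged molecule should need a large activation, and that tying it to the closing of a three-membered ring should push the barrier up further. For the geometry it expected O1-C6 to be stretched but not gone, and it expected C6-O3 to be still long, since the ring closure should trail the departure of the leaving group slightly. The forecaster pictured the hydrogen about midway in its transfer and thought the bond orders would sit near the middle everywhere, so the saddle point should lie midway between the two ends.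

Now the computed saddle point, geometry before energy. The reacting atoms form a ring of six atoms there, and the structure has a single imaginary frequency of 826i cm-1. The leaving-group bond starts as O1-C6 measuring 1.41 Å at the reactant end of the path, and the optimised saddle point has O1-C6 measuring 1.80 Å at the transition state. The forecast of 1.95 Å for O1-C6 came out 0.15 Å too long, which counts as a hit. The ring-closing contact is next, with C6-O3 measuring 2.14 Å, against C6-O3 measuring 1.42 Å at the product end of the path. On this distance, the blind forecast of 2.05 Å for C6-O3 at the transition state came out 0.09 Å too short, which counts as a hit.

The hydrogen is the other thing to locate. The same structure shows C7-H7 measuring 1.84 Å and C2-H7 measuring 1.22 Å. As for what moves in the imaginary mode, of the stretching of the four forming and breaking bonds in the imaginary mode, C7-H7 makes up 61%.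

For how far each bond has come I need a definition: by bond order is meant the Wiberg bond order in the IAO basis, by charge the IAO charge, at B3LYP-D3(BJ)/def2-SVP. For the two bonds to hydrogen, C7-H7 has covered 83% of the way to its product bond order at the transition state, and C2-H7 has covered 76% of the way to its product bond order. For the two bonds at C6, O1-C6 has covered 51% of the way to its product bond order, and C6-O3 has covered 27% of the way to its product bond order. Against the guess of a midway hydrogen and bond orders near the middle everywhere, the hydrogen transfer is further along and C6-O3 is less advanced. Along the path C6-O3 lags behind C2-H7, and along the path the bonds change in one stage. On average the four forming and breaking bonds stand at 59% of their change in bond order at the transition state. Where that puts the saddle point on the path: the blind forecast that the transition state would be central holds: the transition state is central.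

Energies come at the end. Convention for these notes: what follows is electronic energy at ωB97M-V/def2-TZVP on geometries from B3LYP-D3(BJ)/def2-SVP in the gas phase wherever nothing else is named, with each barrier counted from the minimum at the reactant end of the path. The two ends of the path are separated by a reaction energy of 6.0 kcal/mol in electronic energy between the minima at the two ends of the path at ωB97M-V/def2-TZVP//B3LYP-D3(BJ)/def2-SVP in the gas phase. The climb comes out as an 82.2 kcal/mol barrier in electronic energy above the minimum at the reactant end of the path at ωB97M-V/def2-TZVP//B3LYP-D3(BJ)/def2-SVP in the gas phase. The blind forecast of 55.0 kcal/mol for the barrier in electronic energy above the minimum at the reactant end of the path at ωB97M-V/def2-TZVP//B3LYP-D3(BJ)/def2-SVP in the gas phase came out 27.2 kcal/mol too low.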